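`C[N-:5][N+:1]#[C:2]c1ccc(F)cc1.C=[C:8]=[CH2:9]`

Which bonds have to be made and broken between C2, C8, N5 and C9 in `C[N-:5][N+:1]#[C:2]c1ccc(F)cc1.C=[C:8]=[CH2:9]>>C=[C:8]1[C:2](c2ccc(F)cc2)=[N:1][N:5](C)[CH2:9]1`? As drawn, from left to right, this step is a 1,3-dipolar cycloaddition of a nitrile imine to an alkene. Two bonds form: C2-C8 and N5-C9. None breaks outright, as drawn. What else changes? C2-N1 drops to a double bond, and C8-C9 drops to a single bond.

Now look at each molecule in turn. What do you see in the nitrile imine, `C[N-:5][N+:1]#[C:2]c1ccc(F)cc1`? Read it from the left: a methyl group on N5, which carries the formal negative charge; then N1, which carries the formal positive charge; then C2, joined to N1 by a triple bond and bearing a para-fluorophenyl group. N5-N1 is drawn as a single bond on both sides of the arrow. So you have a chain of three atoms, and its two ends, N5 and C2, are the atoms that take up new bonds.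

And the allene, `C=[C:8]=[CH2:9]`? You have three carbons in a row, joined by two double bonds. C8 is the central carbon and bears no hydrogen. C9 is one terminal methylene carbon. The other terminal methylene carbon has no label, and its double bond to C8 stands on both sides of the arrow. The two ends of the chain are therefore joined to two neighbouring carbons of the allene, with C2 on the central carbon and N5 on the terminal one. No bond within the para-fluorophenyl group or the methyl group changes.

What is new in the product, `C=[C:8]1[CH2:9][N:5](C)[N:1]=[C:2]1c1ccc(F)cc1`? It has a five-membered ring of C2, N1, N5, C9 and C8. C2 bears the para-fluorophenyl group and a double bond to N1. N1 and N5 carry no formal charge, and N5 keeps its methyl group. C9 is now a ring methylene, and C8 bears an exocyclic methylene.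

Counted from the separated molecules; in this class two molecules meet at the saddle point; all at B3LYP-D3(BJ)/def2-SVP, geometries and harmonic frequencies too, as ideal gases at 298.15 K and 1 atm each. From electronic to Gibbs free energy a barrier adds three changes: zero-point energy, thermal enthalpy, and entropy times minus the temperature. This reaction's barrier: 5.5 kcal/mol in electronic energy, 19.0 kcal/mol in free energy; the correction is +13.5 kcal/mol. By itself the entropy term is +12.9 kcal/mol: two molecules that moved freely are one unit at the saddle point, and that motion is now vibration. Over 176 counted reactions of the class: a median of +13.2 kcal/mol, +12.5 kcal/mol to +14.3 kcal/mol for four in five; here it lies inside that range. What to try on a further reaction of the class: add 13.2 kcal/mol, allow a margin of 1.1 kcal/mol; at least four cases in five stayed inside that. This reaction's own sum, 18.7 kcal/mol, misses the computed 19.0 kcal/mol by 0.3 kcal/mol: inside the margin.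

How often such an estimate holds was counted on some computed cases of the class; for further cases it may hold less often.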